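One bond forms and one breaks in `Cc1ccc([N+:9]([BH-:4](C)C)=[CH2:7])cc1>>Cc1ccc([N:9]([B:4](C)C)[CH3:7])cc1`: H4-C7 forms and B4-H4 breaks. The step drawn here, read from left to right, is a hydride shift from boron to carbon in the Lewis adduct of a borane and an imine. The step starts from the Lewis adduct of the borane and the imine, and the B-N bond stays; the saddle point and the path are computed here for that adduct alone, in the gas phase.

As drawn, the left side carries a positive formal charge on N9 and a negative one on B4. Two methyl groups stand on B4, a para-methylphenyl ring stands on N9, and C7 is a methylene end. On the right side both formal charges are gone, C7 is a methyl carbon holding the former H4, and C7-N9 drops to a single bond.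

One saddle point separates these two structures, and several correct numbers can describe its height. How high is the barrier? From which point is it counted? How far does the number move when the level of theory changes on fixed geometries, and how far when a continuum medium enters?

Any answer needs a convention, and here energies are given in electronic energy at ωB97M-V/def2-TZVP//B3LYP-D3(BJ)/def2-SVP in the gas phase and a barrier is counted from the reactant at its lowest located minimum, unless something else is named. The calculation assigns the hydride shift a barrier of 25.9 kcal/mol at ωB97M-V/def2-TZVP//B3LYP-D3(BJ)/def2-SVP in the gas phase, in electronic energy, above the reactant at its lowest located minimum.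

The starting point comes next. The path traced from the saddle point ends, on the reactant side, in a minimum that is a starting point of its own. Taken from there, the same saddle point carries a barrier of 24.9 kcal/mol at ωB97M-V/def2-TZVP//B3LYP-D3(BJ)/def2-SVP in the gas phase, in electronic energy, above the minimum at the reactant end of the path.

Then there is the level of theory. One set of structures, the saddle point and the minima on both sides as optimised at B3LYP-D3(BJ)/def2-SVP, gives a barrier in electronic energy above the reactant at its lowest located minimum in the gas phase of 25.6 kcal/mol at B3LYP-D3(BJ)/def2-SVP, 26.5 kcal/mol at M06-2X/6-31G(d), 24.3 kcal/mol at PBE0-D3(BJ)/def2-SVP, 25.9 kcal/mol at ωB97X-D/def2-SVP and 25.9 kcal/mol at ωB97M-V/def2-TZVP. Taking the levels one at a time, set against B3LYP-D3(BJ)/def2-SVP, M06-2X/6-31G(d)//B3LYP-D3(BJ)/def2-SVP moves the barrier, counted from the reactant at its lowest located minimum, by 0.9 kcal/mol: the two values count as about the same; both barriers are in electronic energy in the gas phase. Likewise, set against B3LYP-D3(BJ)/def2-SVP, ωB97X-D/def2-SVP//B3LYP-D3(BJ)/def2-SVP moves the barrier, counted from the reactant at its lowest located minimum, by 0.3 kcal/mol: the two values count as about the same; both barriers are in electronic energy in the gas phase. In the third comparison, set against B3LYP-D3(BJ)/def2-SVP, PBE0-D3(BJ)/def2-SVP//B3LYP-D3(BJ)/def2-SVP lowers the barrier, counted from the reactant at its lowest located minimum, by 1.3 kcal/mol; both barriers are in electronic energy in the gas phase.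

The continuum media come last, and three of them stand beside the isolated adduct. At B3LYP-D3(BJ)/def2-SVP, in electronic energy, the SMD (solvation model based on density) continuum model of toluene in place of the gas phase raises the barrier, counted from the reactant at its lowest located minimum, by 1.3 kcal/mol. Next, at B3LYP-D3(BJ)/def2-SVP, in electronic energy, the SMD (solvation model based on density) continuum model of acetonitrile in place of the gas phase raises the barrier, counted from the reactant at its lowest located minimum, by 2.4 kcal/mol. Also, at B3LYP-D3(BJ)/def2-SVP, in electronic energy, a conductor-like polarizable continuum model of acetonitrile in place of the gas phase raises the barrier, counted from the reactant at its lowest located minimum, by 1.9 kcal/mol.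

Where does the step lead? At the other end stands `C[B:4](C)[N:9]([CH3:7])c1ccc(C)cc1`, with B4 bonded to N9 and to its two methyl groups. The step has a reaction energy of -38.4 kcal/mol at ωB97M-V/def2-TZVP//B3LYP-D3(BJ)/def2-SVP in the gas phase, in electronic energy, between the minima at the two ends of the path. The same path has a reaction energy of -38.2 kcal/mol at B3LYP-D3(BJ)/def2-SVP in the gas phase, in electronic energy, between the minima at the two ends of the path.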